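`COc1cccc[n:8]1.C[C:6]1(C(F)(F)F)[O:3][O:5]1`

Note to self: N8-O3 has to be made, and O3-O5 and O3-C6 have to be broken, in `COc1cccc[n:8]1.C[C:6]1(C(F)(F)F)[O:3][O:5]1>>COc1cccc[n+:8]1[O-:3].C[C:6](C(F)(F)F)=[O:5]`. The step drawn here, read from left to right, is an oxidation of a pyridine at nitrogen to its N-oxide by a dioxirane.

Left side, the pyridine. It is a six-membered ring with one nitrogen, N8, drawn with alternating double bonds. N8 has its two ring bonds, carries no hydrogen and has no formal charge. One ring neighbour of N8 is a carbon bearing a methoxy group, and the other is a carbon bearing one hydrogen. The three remaining ring carbons bear one hydrogen each.

Left side, the dioxirane. It is a three-membered ring made of C6, O3 and O5. C6 bears a methyl group and a trifluoromethyl group, and its other two bonds go to the two oxygens. O3 and O5 are bonded to each other, and each has a single bond to C6. Neither oxygen carries a formal charge, and as drawn the two are alike. The labels mark O3 as the oxygen that ends up on N8.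

The changes, bond by bond: O3-O5 breaks, O3-C6 breaks, N8-O3 forms, and O5-C6 rises to a double bond. The three-membered ring is gone. New on the right are the N-oxide, with a formal positive charge on N8 and a formal negative charge on O3, and a ketone, whose carbonyl carbon C6 bears the methyl and trifluoromethyl groups.

The two barriers told here count from the separated molecules; in this class two molecules meet at the saddle point; all at B3LYP-D3(BJ)/def2-SVP, geometries and harmonic frequencies too, as ideal gases at 298.15 K and 1 atm each. Three terms lead from the electronic barrier to the free energy of activation: zero-point energy, thermal enthalpy, and minus the temperature times the entropy, each as a change. A correction of +13.2 kcal/mol leads from this step's barrier of 4.3 kcal/mol in electronic energy to 17.5 kcal/mol in free energy. Two molecules become one unit at the saddle point, so free motion turns into vibration: the entropy term alone comes to +13.0 kcal/mol. 33 steps counted for the class: a median correction of +11.9 kcal/mol, four in five between +9.9 kcal/mol and +12.5 kcal/mol; this step's correction lies over that range. To estimate a further step of this class, add 11.9 kcal/mol to its electronic barrier and expect to be within 2.0 kcal/mol, as for at least four in five counted steps. 4.3 kcal/mol plus 11.9 kcal/mol makes 16.2 kcal/mol; computed: 17.5 kcal/mol; the gap, 1.3 kcal/mol, lies inside the margin; the margin is the longer of that range's two sides from the median, so a step beyond the end nearer the median can still lie inside it. With the geometries unchanged, a better level, ωB97M-V/def2-TZVP, gives this step an electronic barrier of 17.4 kcal/mol.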